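How far apart are the two reaction energies of this step, and what can I read off its structures to begin with?

Begin with the groups in the drawing: `Cl[C:5]#[N+:8][N-:2]c1ccccc1.O=C[CH:3]=[CH2:4]>>O=C[C@@H:3]1[C:5](Cl)=[N:8][N:2](c2ccccc2)[CH2:4]1`.

As drawn, from left to right, this step is a 1,3-dipolar cycloaddition of a nitrile imine to an alkene.

On the left stand two molecules. The nitrile imine `Cl[C:5]#[N+:8][N-:2]c1ccccc1` has its reacting atoms at the two ends of the chain C5, N8, N2. C5 carries a chlorine atom and is triple-bonded to N8, which bears the formal positive charge. N2 carries a phenyl ring and the formal negative charge. The alkene `[CH2:4]=[CH:3]C=O` is acrolein: C3 carries a formyl group and one hydrogen, and C4 is a methylene end, joined to C3 by the double bond.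

On the right stands one molecule, `O=C[C@H:3]1[CH2:4][N:2](c2ccccc2)[N:8]=[C:5]1Cl`, with no formal charges. Two bonds are new on this side: C5-C3 joins the chlorine-bearing carbon to the formyl-bearing carbon, and N2-C4 joins the phenyl-bearing nitrogen to the methylene end. These close a ring of five atoms: C3, C5, N8, N2 and C4. No link between two atoms is lost in the drawing. What is gone is one bond each from two multiple bonds: C5-N8 is a double bond on the product side, and C3-C4 drops to a single bond. C3 is a stereocentre in the product, drawn as one configuration.

The class is one in which two molecules become one; a single level serves throughout, B3LYP-D3(BJ)/def2-SVP in the gas phase, for geometries and harmonic frequencies too; both reaction energies are differences between the separate, relaxed molecules of the two sides, product side less reactant side; each species counts as an ideal gas at 1 atm, 298.15 K.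

This step's reaction energy: -67.5 kcal/mol in electronic energy, -50.0 kcal/mol in free energy; the correction is +17.5 kcal/mol.

+14.0 kcal/mol is the entropy term by itself: two freely moving molecules have become one, which trades translation and rotation for vibration; zero-point energy and thermal enthalpy make up the other +3.5 kcal/mol of the correction.

Class aside, over 22,021 computed steps in which two molecules become one, none larger than 28 non-hydrogen atoms, the correction has a median of +18.1 kcal/mol, and four in five lie between +16.1 kcal/mol and +19.7 kcal/mol; without a class to go by, the estimate is the electronic reaction energy plus 18.1 kcal/mol, give or take 2.0 kcal/mol. That count is mostly of cycloadditions, though, and a whole class of any kind can lie outside its margin, often at about 15 kcal/mol.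

For the 324 steps counted in this class alone the correction has a median of +19.0 kcal/mol and spans +18.1 kcal/mol to +20.4 kcal/mol in four cases of five; this step lies under that range.

The reaction energy in free energy of a further step of this class is estimated by its electronic reaction energy plus 19.0 kcal/mol, the margin being 1.4 kcal/mol, as far as that range reaches from the median; a margin here is on the correction alone, not on the reaction energy's own accuracy.

On this step, by the count of molecules alone, -67.5 kcal/mol plus 18.1 kcal/mol gives -49.4 kcal/mol, 0.6 kcal/mol from the computed -50.0 kcal/mol: inside the count's margin of 2.0 kcal/mol.

The class's rule, worked likewise: -67.5 kcal/mol plus 19.0 kcal/mol gives -48.5 kcal/mol, 1.5 kcal/mol from the computed -50.0 kcal/mol, outside the class's margin of 1.4 kcal/mol; of the two the rule by the count of molecules lands nearer.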